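In `C/[CH:8]=[CH:5]/[CH:2]=[CH:9]/C.c1coc(C[CH:6]=[O:1])c1>>C[C@H:8]1[CH:5]=[CH:2][C@@H:9](C)[O:1][C@H:6]1Cc1ccco1`, two bonds have to be made: C8-C6 and C9-O1. As drawn, from left to right, this step is a hetero-Diels-Alder reaction of a diene with a heterodienophile. Read atom by atom, the drawing makes C6 the carbonyl carbon and O1 its oxygen, and C6 also carries the methylene group that links it to the furan ring. C8 and C9 are the two ends of the diene chain, and each bears a methyl group. On the product side, C6-O1 drops to a single bond, C8-C5 and C2-C9 each drop to a single bond, and C5-C2 rises to a double bond. Nothing in the drawing breaks outright: every pair of atoms bonded on the left stays bonded on the right. O1, C6, C8, C5, C2 and C9 make up a ring of six atoms in the product, and the furan ring stays as drawn. The saddle point between the two sides is endo, and there the reacting atoms form a ring of six atoms.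

This saddle point and the minima on both sides were optimised at B3LYP-D3(BJ)/def2-SVP, and every other level named here is a single point on those structures. How high is the barrier at the level of the optimisation, what reaction energy goes with it, and what do the single points give for each? The setting, unless another is named: electronic energy, B3LYP-D3(BJ)/def2-SVP, the gas phase, with a barrier measured from the separated molecules. The calculation gives a barrier of 18.3 kcal/mol at B3LYP-D3(BJ)/def2-SVP in the gas phase, in electronic energy, above the separated molecules. Alongside it stands a -26.4 kcal/mol reaction energy at B3LYP-D3(BJ)/def2-SVP in the gas phase, in electronic energy, between the separate, relaxed molecules of the two sides.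

Among the single points, take B3LYP/6-31G(d) to begin with. For the saddle point this yields a barrier of 26.7 kcal/mol at B3LYP/6-31G(d)//B3LYP-D3(BJ)/def2-SVP in the gas phase, in electronic energy, above the separated molecules. The two sides are separated by a -17.6 kcal/mol reaction energy at B3LYP/6-31G(d)//B3LYP-D3(BJ)/def2-SVP in the gas phase, in electronic energy, between the separate, relaxed molecules of the two sides. Set against B3LYP-D3(BJ)/def2-SVP, B3LYP/6-31G(d)//B3LYP-D3(BJ)/def2-SVP raises the barrier, counted from the separated molecules, by 8.4 kcal/mol; both barriers are in electronic energy in the gas phase.

Next comes B3LYP-D3(BJ)/def2-TZVP, with the functional of the optimisation and another basis set. What does the saddle point come to now? The answer is a barrier of 21.2 kcal/mol at B3LYP-D3(BJ)/def2-TZVP//B3LYP-D3(BJ)/def2-SVP in the gas phase, in electronic energy, above the separated molecules. Between the two sides the single points return a -20.1 kcal/mol reaction energy at B3LYP-D3(BJ)/def2-TZVP//B3LYP-D3(BJ)/def2-SVP in the gas phase, in electronic energy, between the separate, relaxed molecules of the two sides. Set against B3LYP-D3(BJ)/def2-SVP, B3LYP-D3(BJ)/def2-TZVP//B3LYP-D3(BJ)/def2-SVP raises the barrier, counted from the separated molecules, by 2.9 kcal/mol; both barriers are in electronic energy in the gas phase.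

The remaining level, PBE0-D3(BJ)/def2-TZVP, shares that basis set and has another functional. Here the saddle point stands at a barrier of 18.2 kcal/mol at PBE0-D3(BJ)/def2-TZVP//B3LYP-D3(BJ)/def2-SVP in the gas phase, in electronic energy, above the separated molecules. The two sides come out with a -29.8 kcal/mol reaction energy at PBE0-D3(BJ)/def2-TZVP//B3LYP-D3(BJ)/def2-SVP in the gas phase, in electronic energy, between the separate, relaxed molecules of the two sides. Set against B3LYP-D3(BJ)/def2-SVP, PBE0-D3(BJ)/def2-TZVP//B3LYP-D3(BJ)/def2-SVP moves the barrier, counted from the separated molecules, by 0.1 kcal/mol: the two values count as about the same; both barriers are in electronic energy in the gas phase.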